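Question: for the reaction `c1c(ccc(c1)O)[C@H](C(=O)N[C@H]1[C@@H]2N(C1=O)C(=C(/C=C\C)OC2)[C@]([O-:8])(OCC(F)(F)F)[NH2+:4]CCC)N.c1[c:5]([nH:10]ccc1)=[O:2]>>C1(=O)N2C([C@@]([OH:8])([NH:4]CCC)OCC(F)(F)F)=C(/C=C\C)OC[C@@H]2[C@@H]1NC([C@@H](c1ccc(O)cc1)N)=O.[c:5]1([OH:2])[n:10]cccc1`, what is the barrier, and how long are the changing bonds at the transition state?

The forecaster saw the structures, the bonds that change and what was asked, but it saw no number of the calculation. On the left stand the substrate and the pyridone. In the substrate one carbon carries the negatively charged oxygen O8, the trifluoroethoxy group and the positively charged nitrogen N4. N4 bears H4, a further hydrogen and a propyl group. In the pyridone, H10 sits on the ring nitrogen N10, and O2 is double-bonded to C5, the neighbour of N10. O8-H10 and H4-O2 form, and N4-H4 and N10-H10 break. As drawn, O2-C5 drops to a single bond. As drawn, the step is a proton relay through 2-pyridone which converts a zwitterionic tetrahedral adduct into the neutral one.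

The forecaster reasoned that the separated charges of the substrate would make it very high in energy in the gas phase. It expected neutralisation to be strongly downhill even after paying for the tautomer change. It judged that the partners, arranged in a compact ring, should reach an early transition state. The barrier should then be the cost of tightening the contacts and shifting the heavy atoms slightly.

For the lengths, the forecaster argued that the alkoxide oxygen O8 would be the strongest base present and that the pyridone's N10-H10 would be fairly acidic. It thought O2 would be a poor base until the ring had lost H10. So H10 should move first, with N10-H10 stretched at the saddle point and its contact to O8 tightened. H4 should stay largely on N4, with H4-O2 a contact rather than a formed bond.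

Now the calculation. The origin of the energies and structures is a neural network potential, OrbMol v2. For the energies, gas-phase electronic energy is meant, measured from the minimum at the start of the path; at the reactant end the molecules lie together as a single complex.

The computation finds a barrier of 3.9 kcal/mol. The blind guess of 2.5 kcal/mol for the barrier proved 1.4 kcal/mol too low. Next comes a reaction energy of -2.0 kcal/mol, from start to end of the path, where the products remain together as one complex. At this level, and from complex to complex, the step is less downhill than the forecaster expected. The start is one located arrangement of the partners, in one conformer, which need not be the lowest.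

Now the geometry. GFN2-xTB gave the Wiberg bond orders. The reactants show N4-H4 at 1.04 Å at the path's reactant end and an N10-H10 distance of 1.05 Å at the path's start. The products show O8-H10 measuring 0.99 Å in the path's last minimum and an H4-O2 distance of 1.00 Å at the product end of the path.

The saddle point comes next, atom by atom. On O8, the computed structure has O8-H10 measuring 1.15 Å in the transition structure, with a bond order of 0.48 for O8-H10. On N4, it has N4-H4 of length 1.08 Å at the transition state, with a bond order of 0.73 for N4-H4. Within the pyridone, the same structure carries a bond order of 1.40 for O2-C5. On N10, the computed values are a bond order of 0.38 for N10-H10 and an N10-H10 distance of 1.34 Å at the saddle point. The forecast of 1.25 Å for N10-H10 came out 0.09 Å too short. On O2, finally, the saddle point has a bond order of 0.16 for H4-O2 and an H4-O2 distance of 1.55 Å at the transition state. The guess of 1.50 Å for H4-O2 came out 0.05 Å too short. The potential was trained to match ωB97M-V in def2-TZVPD. The energy of the saddle point was lowered by three tenths of a kcal/mol, a shift fitted to DFT on steps of this kind. Zero-point energy is left out of the electronic energies, while a hydrogen moves in this step. A hydrogen bond that is not drawn joins a hydrogen on nitrogen of the substrate to a carbonyl oxygen of the substrate at the start and at the transition state.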